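What does one swapped group at the end of a diene do to the barrier for closing a six-membered ring onto an aldehyde? Here is the methyl member, as drawn: `C/[CH:7]=[CH:3]/[CH:1]=[CH2:5].Fc1c(F)c(F)c(C[CH:8]=[O:2])c(F)c1F>>C[C@@H:7]1[CH:3]=[CH:1][CH2:5][C@@H:8](Cc2c(F)c(F)c(F)c(F)c2F)[O:2]1`. Here is the fluoro member: `F/[CH:7]=[CH:3]/[CH:1]=[CH2:5].Fc1c(F)c(F)c(C[CH:8]=[O:2])c(F)c1F>>Fc1c(F)c(F)c(C[C@@H:8]2[CH2:5][CH:1]=[CH:3][C@@H:7](F)[O:2]2)c(F)c1F`.

Read the labels across. C5 is the bare methylene end of the diene and C8 is the aldehyde carbon; C7 is the other end of the diene and O2 is the aldehyde oxygen. Two bonds form, C5-C8 and C7-O2, and the ring closes through C7, C3, C1, C5, C8 and O2. C1-C3 rises to a double bond in the product. C5-C1 and C3-C7 each drop to a single bond, and so does C8-O2. The aldehyde, with its pentafluorophenyl ring on the methylene carbon next to C8, is identical in the two reactions.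

The change sits on C7: a methyl group in one member, a fluoro group in the other. That puts it directly on an atom that gains a bond, and nothing else differs between the two.

Three things are open. How high is the barrier in each member? How do the new bond at C7 and the new bond at C5 stand at the transition state? Where does each reaction end?

For the energies, the level is ωB97M-V/def2-TZVP//B3LYP-D3(BJ)/def2-SVP in the gas phase, the energies are given in electronic energy and a barrier is counted from the separated molecules, unless something else is named. The members are compared by their exo transition states, and the endo ones are left out. On the barrier, from the methyl member to the fluoro member the barrier in electronic energy above the separated molecules at ωB97M-V/def2-TZVP//B3LYP-D3(BJ)/def2-SVP in the gas phase goes down by 1.3 kcal/mol, from 23.3 kcal/mol to 22.0 kcal/mol.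

Now to the two transition states. In what follows, by bond order is meant the Wiberg bond order in the IAO basis, by charge the IAO charge, at B3LYP-D3(BJ)/def2-SVP. Start with C7-O2, the new bond on the changed carbon, and with the atoms around it. The two members are about the same in the C7-O2 distance, the charge on C5, the charge on C8 and the charge on O2, all at the transition state.

Then comes C5-C8, the new bond at the end of the diene that carries no substituent. The methyl member has C5-C8 at 2.08 Å at the transition state of the methyl member, and the fluoro member has C5-C8 at 2.05 Å at the transition state of the fluoro member. Which of the two new bonds has come further in the fluoro member? At the transition state of the fluoro member, C7-O2 is less advanced than C5-C8. And where on the path do the two structures stand? The transition state is early in both members.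

C7 itself remains to be read, the atom that carries the change. What charge does it hold? The charge on C7 at the transition state of the fluoro member, 0.30 e, is more positive than that at the transition state of the methyl member, 0.04 e.

Where do the two reactions end, once the ring is closed and the molecules have relaxed? The reaction energy in electronic energy between the separate, relaxed molecules of the two sides at ωB97M-V/def2-TZVP//B3LYP-D3(BJ)/def2-SVP in the gas phase for the methyl member, -29.7 kcal/mol, is higher than that for the fluoro member, -37.6 kcal/mol.

One more reading of the barriers remains, for the reader to set beside the figures above: the barrier in electronic energy above the separated molecules at B3LYP-D3(BJ)/def2-SVP in the gas phase for the fluoro member, 16.0 kcal/mol, is lower than that for the methyl member, 17.6 kcal/mol.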